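How high is the barrier of this step, when one saddle point seems to carry several numbers?

Patience: let us read the structures before any energy, `CO/[CH:1]=[CH:2]/[CH2:5][B:6](OC)OC.FC(F)[CH:3]=[O:4]>>CO[C@@H:1]([CH:2]=[CH2:5])[C@@H:3](C(F)F)[O:4][B:6](OC)OC`. C1 carries a methoxy group and is double-bonded to C2. C2 is joined to C5, a methylene end that carries B6, and B6 holds two methoxy groups. In the other molecule, C3 is the aldehyde carbon, double-bonded to O4, and it carries a difluoromethyl group.

The step drawn here, read from left to right, is an allylboration of an aldehyde.

Two bonds form, C1-C3 and B6-O4, and C5-B6 breaks. Meanwhile C2-C5 rises to a double bond, C1-C2 drops to a single bond, and O4-C3 drops to a single bond. Walk around C1, C2, C5, B6, O4 and C3 and you have a ring of six atoms. At the saddle point they lie roughly as in the boat form of cyclohexane, not as in its chair form.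

So there are three things to ask. How much energy does it take to reach that saddle point? Does the answer move when the method for the energy changes on the same structures? And where does the step end?

Every barrier needs its terms stated, and here they are: what follows is electronic energy at ωB97M-V/def2-TZVP on geometries from B3LYP-D3(BJ)/def2-SVP in the gas phase wherever nothing else is named, with each barrier counted from the separated molecules. Read in those terms, the step has a barrier in electronic energy above the separated molecules at ωB97M-V/def2-TZVP//B3LYP-D3(BJ)/def2-SVP in the gas phase that comes to 13.1 kcal/mol.

Now for the other methods, side by side. Keeping the structures of the saddle point and of the minima on both sides as B3LYP-D3(BJ)/def2-SVP gave them, the barrier in electronic energy above the separated molecules in the gas phase is 3.6 kcal/mol at B3LYP-D3(BJ)/def2-SVP, 11.2 kcal/mol at M06-2X/def2-TZVP, 15.0 kcal/mol at ωB97X-D/6-311+G(d,p), 8.8 kcal/mol at ωB97X-D/def2-SVP and 13.1 kcal/mol at ωB97M-V/def2-TZVP.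

Next, set each one against the method that produced the structures. Going from B3LYP-D3(BJ)/def2-SVP to ωB97X-D/def2-SVP//B3LYP-D3(BJ)/def2-SVP, in electronic energy in the gas phase, raises the barrier, counted from the separated molecules, by 5.2 kcal/mol. In the same comparison, going from B3LYP-D3(BJ)/def2-SVP to M06-2X/def2-TZVP//B3LYP-D3(BJ)/def2-SVP, in electronic energy in the gas phase, raises the barrier, counted from the separated molecules, by 7.6 kcal/mol. The third case is this: going from B3LYP-D3(BJ)/def2-SVP to ωB97X-D/6-311+G(d,p)//B3LYP-D3(BJ)/def2-SVP, in electronic energy in the gas phase, raises the barrier, counted from the separated molecules, by 11.4 kcal/mol.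

The surroundings can change as well. Going from the gas phase to a conductor-like polarizable continuum model of acetonitrile at B3LYP-D3(BJ)/def2-SVP, in electronic energy, raises the barrier, counted from the separated molecules, by 1.3 kcal/mol. With the second model of that solvent, going from the gas phase to the SMD (solvation model based on density) continuum model of acetonitrile at B3LYP-D3(BJ)/def2-SVP, in electronic energy, raises the barrier, counted from the separated molecules, by 1.2 kcal/mol. Turning to the remaining solvent, going from the gas phase to a conductor-like polarizable continuum model of toluene at B3LYP-D3(BJ)/def2-SVP, in electronic energy, moves the barrier, counted from the separated molecules, by 0.8 kcal/mol, which counts as about the same. With its second model, going from the gas phase to the SMD (solvation model based on density) continuum model of toluene at B3LYP-D3(BJ)/def2-SVP, in electronic energy, raises the barrier, counted from the separated molecules, by 1.1 kcal/mol.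

That leaves where the step leads: `C=C[C@H](OC)[C@H](OB(OC)OC)C(F)F`. The step has a reaction energy in electronic energy between the minima at the two ends of the path at B3LYP-D3(BJ)/def2-SVP in the gas phase that comes to -36.7 kcal/mol. It also has a reaction energy in electronic energy between the minima at the two ends of the path at ωB97M-V/def2-TZVP//B3LYP-D3(BJ)/def2-SVP in the gas phase that comes to -39.3 kcal/mol.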